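The drawing puts a hydroxyl group and a methyl group on one carbon, with a ketone one methylene along the chain: `CC(C)[C:4](=[O:9])[CH2:8][CH:1](O)[CH3:5]>>O[CH:1]=[CH2:5].CC(C)[C:4]([OH:9])=[CH2:8]`. Sorted by what happens to the bonds, this step stands with steps that start from one molecule, from two public data sets, recomputed alike, in which likewise a hydrogen-oxygen bond forms, a carbon-carbon bond breaks, a carbon-hydrogen bond breaks, two carbon-carbon single bonds become double bonds and a carbon-oxygen double bond becomes a single bond. Membership goes by the changing bonds and by which of them share an atom, not by what else the molecule bears; the largest member has 10 non-hydrogen atoms. The starting molecule is a hydroxy ketone. C1 bears the hydroxyl group, one hydrogen, the methyl carbon C5 and the methylene carbon C8. C8 stands between C1 and the carbonyl carbon C4, and C4 bears the carbonyl oxygen O9 and an isopropyl group. H5 is one of the three hydrogens on C5. At the saddle point the reacting atoms O9, H5, C5, C1, C8 and C4 form a ring of six atoms. H5 passes from C5 to O9: the C5-H5 bond breaks and the O9-H5 bond forms. The C1-C8 bond breaks, and the one molecule becomes two. C1-C5 rises to a double bond, which gives vinyl alcohol, with the hydroxyl group on C1 and a methylene end at C5. C8-C4 rises to a double bond and C4-O9 drops to a single bond, which gives an enol: C4 bears the new hydroxyl group and the isopropyl group, and C8 is a methylene end. The geometries come from B3LYP-D3(BJ)/def2-SVP; the barriers, electronic energies in the gas phase, count from the minimum at the reactant end of the path. At M06-2X/def2-TZVP this step's barrier is 57.0 kcal/mol, at ωB97M-V/def2-TZVP 58.3 kcal/mol: a move by +1.3 kcal/mol. Among the 32 steps of its class computed alike the median move is +2.1 kcal/mol; between +1.1 kcal/mol and +2.7 kcal/mol lie eight of ten: this step lies inside that span. The rule to carry over to a next step of this class computed alike: barrier at M06-2X/def2-TZVP plus the class's median gives the barrier at ωB97M-V/def2-TZVP, within 1.0 kcal/mol for eight of ten or more of the steps counted. This step itself: 57.0 kcal/mol at M06-2X/def2-TZVP against 58.3 kcal/mol at ωB97M-V/def2-TZVP, 1.3 kcal/mol apart; with the median added 59.1 kcal/mol, 0.8 kcal/mol apart: within the allowance. The 32 steps counted include this step.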